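`Br[C:5]1=[C:2](c2ccccc2)[C@H:7]2CC[C@@H:6]1[C:3]2=[O:4]`

The bonds to follow are C6-C3 and C7-C3, in `Br[C:5]1=[C:2](c2ccccc2)[C@H:7]2CC[C@@H:6]1[C:3]2=[O:4]>>[O+:4]#[C-:3].Br[C:5]1=[CH:6]CC[CH:7]=[C:2]1c1ccccc1`. Both break. As drawn, from left to right, this step is a cheletropic loss of carbon monoxide from a cyclic ketone to a diene.

C3 is the carbonyl carbon, bonded to O4 and bridging the ring carbons C6 and C7. C3 leaves with O4 as `[C-]#[O+]`, and the remaining skeleton is `Br[C:5]1=[CH:6]CC[CH:7]=[C:2]1c1ccccc1`. In the reactant, C5 carries the bromine, C2 carries the phenyl group, and these two atoms share the double bond. In the product, C5-C2 drops to a single bond, while C6-C5 and C2-C7 each rise to a double bond, and C3-O4 rises to a triple bond in the carbon monoxide. The ring of the product has six members. How high is the saddle point that separates these structures? And what becomes of that figure when the kind of energy or the level of theory changes on one and the same set of geometries?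

Energies are given in electronic energy at ωB97M-V/def2-TZVP//B3LYP-D3(BJ)/def2-SVP in the gas phase and a barrier is counted from the reactant at its lowest located minimum, unless something else is named. For this step the calculation gives a 38.9 kcal/mol barrier in electronic energy above the reactant at its lowest located minimum at ωB97M-V/def2-TZVP//B3LYP-D3(BJ)/def2-SVP in the gas phase. That figure is the bare electronic energy, the start of a series of kinds. Zero-point energy is the first term to enter, and the barrier becomes a 36.1 kcal/mol barrier in electronic energy with zero-point energy above the reactant at its lowest located minimum at ωB97M-V/def2-TZVP//B3LYP-D3(BJ)/def2-SVP in the gas phase. The enthalpy of activation is the enthalpy of the saddle point minus that of the reactant: the electronic energy difference with zero-point and thermal terms included. That quantity comes out as a 36.6 kcal/mol barrier in enthalpy above the reactant at its lowest located minimum at ωB97M-V/def2-TZVP//B3LYP-D3(BJ)/def2-SVP in the gas phase. Free energy comes next, and its harmonic form yields a 35.3 kcal/mol barrier in free energy (harmonic, 1 atm) above the reactant at its lowest located minimum at ωB97M-V/def2-TZVP//B3LYP-D3(BJ)/def2-SVP in the gas phase. The treatment of low modes is a further setting, and it yields a 35.6 kcal/mol barrier in free energy (low modes after Grimme, 1 atm) above the reactant at its lowest located minimum at ωB97M-V/def2-TZVP//B3LYP-D3(BJ)/def2-SVP in the gas phase. The standard state is the remaining setting: for the two treatments it gives a 35.3 kcal/mol barrier in free energy (harmonic, 1 M) above the reactant at its lowest located minimum at ωB97M-V/def2-TZVP//B3LYP-D3(BJ)/def2-SVP in the gas phase and a 35.6 kcal/mol barrier in free energy (low modes after Grimme, 1 M) above the reactant at its lowest located minimum at ωB97M-V/def2-TZVP//B3LYP-D3(BJ)/def2-SVP in the gas phase.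

Now the geometries stay in place and the method for the energy changes. The barrier in electronic energy above the reactant at its lowest located minimum in the gas phase, always with the saddle point and the minima on both sides as optimised at B3LYP-D3(BJ)/def2-SVP, comes to 36.5 kcal/mol at B3LYP-D3(BJ)/def2-SVP, 33.4 kcal/mol at B3LYP-D3(BJ)/def2-TZVP, 43.9 kcal/mol at ωB97X-D/def2-SVP and 38.9 kcal/mol at ωB97M-V/def2-TZVP. Counted against the level of the geometries, from B3LYP-D3(BJ)/def2-SVP to B3LYP-D3(BJ)/def2-TZVP//B3LYP-D3(BJ)/def2-SVP the barrier, counted from the reactant at its lowest located minimum, falls by 3.1 kcal/mol; both barriers are in electronic energy in the gas phase. Against the same reference, from B3LYP-D3(BJ)/def2-SVP to ωB97X-D/def2-SVP//B3LYP-D3(BJ)/def2-SVP the barrier, counted from the reactant at its lowest located minimum, rises by 7.4 kcal/mol; both barriers are in electronic energy in the gas phase.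

The question left is where the step leads, from the ketone to the diene and carbon monoxide. The path has a 9.4 kcal/mol reaction energy in electronic energy between the minima at the two ends of the path at B3LYP-D3(BJ)/def2-SVP in the gas phase. The step ends on a 6.6 kcal/mol reaction energy in electronic energy between the minima at the two ends of the path at ωB97M-V/def2-TZVP//B3LYP-D3(BJ)/def2-SVP in the gas phase.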